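What does it cost to get from the left side of this reaction to the right: `C[C:10]#[N+:2][C-:9](c1cccc(F)c1)[CH:3]=[C:7](C)[CH3:4]>>C/[CH:10]=[N:2]/[C:9](c1cccc(F)c1)=[CH:3]\[C:7](C)=[CH2:4]`?

As drawn, from left to right, this step is a [1,6] shift of hydrogen from a methyl group, cis to the dipole on the far carbon of the vinyl group, to the nitrile carbon of a C-vinyl nitrile ylide, giving a 2-azatriene.

Start with the atoms. C4 is a methyl carbon on C7, and it carries H4. C7 holds a second methyl group and is doubly bonded to C3. C3 is joined to C9, which bears the fluorophenyl group and the formal negative charge. C9 is joined to N2, which bears the formal positive charge and is triply bonded to C10, and C10 ends in a methyl group.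

Which bonds must change? H4-C10 forms and H4-C4 breaks. As drawn, C4-C7 rises to a double bond, C7-C3 drops to a single bond, C3-C9 rises to a double bond, and N2-C10 drops from a triple to a double bond.

How far has the hydrogen travelled at the saddle point? The calculation starts from H4-C4 at 1.11 Å at the reactant end of the path. The optimised transition state has 1.43 Å for H4-C10 and 1.31 Å for H4-C4 at the transition state. The path ends with H4-C10 at 1.11 Å at the product end of the path.

Which of the two bonds has come further? By bond order is meant the Wiberg bond order in the IAO basis, by charge the IAO charge, at B3LYP-D3(BJ)/def2-SVP. In these terms, H4-C10 stands at 43% of its change in bond order at the transition state, and H4-C4 stands at 44% of its change in bond order. H4-C4 and H4-C10 are about equally far along at the transition state, and the saddle point is central.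

What of the chain between C4 and N2? The saddle point has a C4-C7 bond order of 1.25 at the transition state and a C3-C9 bond order of 1.26. The same structure has a C7-C3 bond order of 1.53 and an N2-C9 bond order of 1.34.

Does H4 change its charge on the way? The hydrogen carries a charge of 0.13 e on H4 at the reactant end of the path and a charge of 0.13 e on H4 at the transition state.

Is there an intermediate between the two ends? The path runs in one stage.

How high is the saddle point, then? The setting, unless another is named: free energy (harmonic, 1 M), ωB97X-D/def2-SVP//B3LYP-D3(BJ)/def2-SVP, the gas phase, with a barrier measured from the reactant at its lowest located minimum. The calculation gives a 10.7 kcal/mol barrier above the reactant at its lowest located minimum, in free energy (harmonic, 1 M) at ωB97X-D/def2-SVP//B3LYP-D3(BJ)/def2-SVP in the gas phase.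

Where does the step end? The computed path closes with a reaction energy that comes to -18.6 kcal/mol between the reactant and the product, each at its lowest located minimum, in free energy (harmonic, 1 M) at ωB97X-D/def2-SVP//B3LYP-D3(BJ)/def2-SVP in the gas phase.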